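A: Take `C=[N:8][CH2:9][O:6][CH:7](C)C`. C7 carries two methyl groups and a hydrogen and is bound to O6. C9 is a methylene group between O6 and N8, and N8 carries a double bond to a terminal methylene end.

B: What stands on the other side of the arrow?

A: `C=[N:8][CH:7](C)C` and `[O:6]=[CH2:9]`. Comparing the two sides, C7-N8 forms, C7-O6 breaks, C9-N8 breaks and C9-O6 rises to a double bond.

B: All of that in one step?

A: In the same step, and at the saddle point the reacting atoms form a ring of four atoms: C7, O6, C9 and N8.

B: Where was that geometry found?

A: The saddle point and the minima on both sides were optimised at B3LYP-D3(BJ)/def2-SVP, and every other level is a single point on those geometries.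

B: Then two questions are open. How high is this barrier, and how far does the number differ from level to level?

A: Let us take the shifts, then the barriers. Energies are given in electronic energy at B3LYP-D3(BJ)/def2-SVP in the gas phase, unless something else is named, and a barrier is counted from the minimum at the reactant end of the path.

B: What does going to B3LYP/def2-SVP do to the barrier?

A: Set against B3LYP-D3(BJ)/def2-SVP, B3LYP/def2-SVP//B3LYP-D3(BJ)/def2-SVP raises the barrier, counted from the minimum at the reactant end of the path, by 1.3 kcal/mol, both in electronic energy in the gas phase.

B: And going to M06-2X/def2-TZVP?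

A: Set against B3LYP-D3(BJ)/def2-SVP, M06-2X/def2-TZVP//B3LYP-D3(BJ)/def2-SVP raises the barrier, counted from the minimum at the reactant end of the path, by 8.9 kcal/mol, both in electronic energy in the gas phase.

B: And going to ωB97M-V/def2-TZVP?

A: Set against B3LYP-D3(BJ)/def2-SVP, ωB97M-V/def2-TZVP//B3LYP-D3(BJ)/def2-SVP raises the barrier, counted from the minimum at the reactant end of the path, by 5.2 kcal/mol, both in electronic energy in the gas phase.

B: Now the barriers themselves, level by level.

A: On the geometries optimised at B3LYP-D3(BJ)/def2-SVP, the saddle point's and those of the minima on both sides, the barrier in electronic energy above the minimum at the reactant end of the path in the gas phase comes to 68.1 kcal/mol at B3LYP-D3(BJ)/def2-SVP, 69.4 kcal/mol at B3LYP/def2-SVP, 77.0 kcal/mol at M06-2X/def2-TZVP and 73.3 kcal/mol at ωB97M-V/def2-TZVP.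

B: That leaves the two ends of the path. What separates the minima there?

A: The calculation gives a reaction energy of 7.6 kcal/mol in electronic energy between the minima at the two ends of the path at B3LYP-D3(BJ)/def2-SVP in the gas phase.

B: And with B3LYP/def2-SVP?

A: There the step has a reaction energy of 7.8 kcal/mol in electronic energy between the minima at the two ends of the path at B3LYP/def2-SVP//B3LYP-D3(BJ)/def2-SVP in the gas phase.

B: With M06-2X/def2-TZVP?

A: Here the step comes out with a reaction energy of 10.0 kcal/mol in electronic energy between the minima at the two ends of the path at M06-2X/def2-TZVP//B3LYP-D3(BJ)/def2-SVP in the gas phase.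

B: And ωB97M-V/def2-TZVP?

A: For that one the step carries a reaction energy of 8.4 kcal/mol in electronic energy between the minima at the two ends of the path at ωB97M-V/def2-TZVP//B3LYP-D3(BJ)/def2-SVP in the gas phase.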